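Notes to self, on `C[Se:8]C.C1CC1[C:7](=[O:4])[O:1][OH:5]>>C[Se:8](C)=[O:5].C1CC1[C:7]([OH:4])=[O:1]`. Se8-O5 forms and H5-O4 forms; O5-H5 breaks and O5-O1 breaks. So O5, the outer oxygen of the peroxy group, leaves O1 and goes to selenium Se8, while H5, the hydrogen on O5, goes over to O4, the carbonyl oxygen on C7. Drawn left to right, C7-O4 drops to a single bond and O1-C7 rises to a double bond. Se8 carries its two methyl groups on both sides, and the three-membered carbon ring stays on C7 on both sides. Both sides hold two molecules.

The step drawn here, read from left to right, is an oxidation of a selenide to the selenoxide by a peracid.

Which number do I quote as the barrier of this saddle point? How far does it move from one kind of energy to the next, and how far with the treatment of low modes and the standard state?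

What follows is electronic energy at ωB97M-V/def2-TZVP on geometries from B3LYP-D3(BJ)/def2-SVP in the gas phase, with each barrier counted from the separated molecules, wherever nothing else is named. Bare electronic energy is the starting place: the saddle point carries a barrier of 13.2 kcal/mol at ωB97M-V/def2-TZVP//B3LYP-D3(BJ)/def2-SVP in the gas phase, in electronic energy, above the separated molecules.

What does zero-point energy do to that? The ladder's next rung has a barrier of 12.9 kcal/mol at ωB97M-V/def2-TZVP//B3LYP-D3(BJ)/def2-SVP in the gas phase, in electronic energy with zero-point energy, above the separated molecules. At B3LYP-D3(BJ)/def2-SVP in the gas phase, electronic energy with zero-point energy in place of electronic energy moves the barrier, counted from the separated molecules, by 0.3 kcal/mol: the two values count as about the same.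

And enthalpy? Here the saddle point has a barrier of 13.1 kcal/mol at ωB97M-V/def2-TZVP//B3LYP-D3(BJ)/def2-SVP in the gas phase, in enthalpy, above the separated molecules. At B3LYP-D3(BJ)/def2-SVP in the gas phase, enthalpy in place of electronic energy moves the barrier, counted from the separated molecules, by 0.1 kcal/mol: the two values count as about the same.

Now free energy, with harmonic modes: the saddle point stands at a barrier of 23.0 kcal/mol at ωB97M-V/def2-TZVP//B3LYP-D3(BJ)/def2-SVP in the gas phase, in free energy (harmonic, 1 atm), above the separated molecules.

And with the low modes after Grimme? The same saddle point has a barrier of 24.6 kcal/mol at ωB97M-V/def2-TZVP//B3LYP-D3(BJ)/def2-SVP in the gas phase, in free energy (low modes after Grimme, 1 atm), above the separated molecules.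

The standard state of a free energy for dissolved species is the reference concentration at which every species is taken to be present. Switching to that reference, the harmonic free energy comes with a barrier of 21.2 kcal/mol at ωB97M-V/def2-TZVP//B3LYP-D3(BJ)/def2-SVP in the gas phase, in free energy (harmonic, 1 M), above the separated molecules. The low-mode treatment has a barrier of 22.7 kcal/mol at ωB97M-V/def2-TZVP//B3LYP-D3(BJ)/def2-SVP in the gas phase, in free energy (low modes after Grimme, 1 M), above the separated molecules.

Where does the step lead? It closes with a reaction energy of -42.6 kcal/mol at ωB97M-V/def2-TZVP//B3LYP-D3(BJ)/def2-SVP in the gas phase, in electronic energy, between the minima at the two ends of the path. It also carries a reaction energy of -39.6 kcal/mol at B3LYP-D3(BJ)/def2-SVP in the gas phase, in electronic energy, between the minima at the two ends of the path.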